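Bonds to keep straight in `C[Si](C)(C)O[C:10]1=[C:11](C)[CH2:7][CH:4]=[CH:6][CH2:9]1>>C[Si](C)(C)O[c:10]1[c:11](C)[cH:7][cH:4][cH:6][cH:9]1.[H][H]`: H9-H7 forms, H9-C9 breaks and C7-H7 breaks. The step drawn here, read from left to right, is a loss of dihydrogen from a cyclohexa-1,4-diene to an arene.

The labels jump around the ring, so write it out once: C10, C11, C7, C4, C6, C9, and back to C10. That is a ring of six carbons. The diene has two double bonds drawn in it, C10-C11 and C4-C6, and the two ring carbons between them, C7 and C9, are methylene carbons. C7 and C9 stand opposite each other in the ring, three bonds apart whichever way round you count.

H7 is one of the two hydrogens on C7, and H9 is one of the two on C9. The other hydrogen on each of these carbons stays where it is, and each carbon ends up with one hydrogen in the arene `C[c:11]1[cH:7][cH:4][cH:6][cH:9][c:10]1O[Si](C)(C)C`. H9 and H7 leave as one molecule, `[H][H]`. So the new bond joins two atoms that come from opposite ends of the ring.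

The ring itself stays whole, and its six carbons are still all there in the product. The four bonds C9-C10, C9-C6, C11-C7 and C7-C4 are drawn single in the diene and gain double-bond character. C10-C11 and C4-C6, drawn double in the diene, go down in bond order as they become ring bonds of the arene.

Now what sits at and next to the reacting atoms. C7 and C9 carry only hydrogens and ring carbons, with no substituent on either. C7 is bonded to C11, which bears a methyl group. C9 is bonded to C10, which bears the trimethylsilyloxy group: an oxygen on the ring, and on that oxygen a silicon with three methyl groups. C10 and C11 are neighbours, so these two groups end up ortho to each other on the arene. The other ring neighbours, C4 and C6, each bear one hydrogen, in the diene and in the arene alike. As drawn, then, the two methylene carbons differ: C7 stands next to the carbon with the methyl group, C9 next to the carbon with the oxygen. The carbon-oxygen bond, the oxygen-silicon bond and the bond to the ring methyl group stay as they are.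

At B3LYP-D3(BJ)/def2-SVP in the gas phase: electronic energies, counted from the minimum at the reactant end of the path; a bond's progress is the share made of its change in Wiberg bond order between the path's two ends. The barrier comes to 47.4 kcal/mol, the reaction energy to -2.5 kcal/mol. At the saddle point H9-H7 measures 1.04 Å (bond order 0.42), H9-C9 measures 1.50 Å (bond order 0.47) and C7-H7 measures 1.50 Å (bond order 0.47). At the saddle point the three forming and breaking bonds have come 47% of their way on the mean; its class, 45 steps computed alike, has a median of 47%, with eight of ten from 46% to 48%: this step lies at that median. Cut in two at their median reaction energy, -3.4 kcal/mol, these steps part so: the more downhill half has its saddle points at a median of 46%, the other half at 48%: in this class the bonds have come less far at the saddle points of the more downhill steps; this step is of the less downhill half. Beside two other classes computed alike, from the most downhill on, each with its median reaction energy and the median of how far the bonds have come at its saddle points: an intramolecular Diels-Alder reaction, 166 steps: -36.3 kcal/mol, 35%; a [2+2] cycloaddition of two ketenes to a 4-alkylidene beta-lactone (the diketene type), 251 steps: -30.8 kcal/mol, 33%; this step's class, 45 steps: -3.4 kcal/mol, 47%. A next step of this step's class has one point to allow for around the class's median: eight of ten or more of its steps keep within that; less far the more downhill that next step is.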